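`O=[C:9]1[CH:6]=[CH:5][C@@:1]1(F)c1cccnc1>>O=[C:9]=[CH:6]/[CH:5]=[C:1](/F)c1cccnc1`

`CC[C@:1]1(F)[CH:5]=[CH:6][C:9]1=O>>CC/[C:1](F)=[CH:5]\[CH:6]=[C:9]=O`

The two reactions drawn here belong to one class: read from left to right, each is an electrocyclic ring opening of a cyclobutenone to a vinylketene.

Notes to self. Same in both: each reactant is a four-membered carbon ring with a ketone and one ring double bond. Going round the ring, C9 is the carbonyl carbon, C6 and C5 each carry one hydrogen and share the ring double bond, and C1 closes the ring back to C9. C1 is the saturated ring carbon, and it holds fluorine plus one further group. As drawn, the bond that breaks is C9-C1, and no bond forms. C9-C6 rises to a double bond, C5-C1 rises to a double bond, and C6-C5 drops to a single bond. The one change from member to member is that further group on C1. In the 3-pyridyl member it is a pyridine ring, attached through a ring carbon that is not next to the nitrogen; in the ethyl member it is a two-carbon chain. Either way the group stands directly on a reacting atom: C1 is one end of the breaking bond and one end of C5-C1. Each product is an open chain with the ketene at C9, and C1 at the other end of the chain still holds the fluorine and the varied group.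

A barrier means, for both members, the height above the reactant at its lowest located minimum; which barrier is the lower is said only for gaps over 1.0 kcal/mol; the kind of energy and the level stay the same throughout: electronic energy, at B3LYP-D3(BJ)/def2-SVP; the energies in both media rest on the geometries optimised in the gas phase.

For the 3-pyridyl member the barrier in the gas phase is 21.9 kcal/mol, for the ethyl member it is 25.1 kcal/mol: the two lie 3.2 kcal/mol apart, and the 3-pyridyl member has the lower barrier.

The 3-pyridyl member comes to a barrier of 23.1 kcal/mol in a conductor-like polarizable continuum model of acetonitrile, the ethyl member to one of 26.7 kcal/mol: the 3-pyridyl member has the lower barrier, by 3.6 kcal/mol.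

From the gas phase to the conductor-like model of acetonitrile the 3-pyridyl member's barrier moves by +1.2 kcal/mol and the ethyl member's by +1.6 kcal/mol; taken as the ethyl member's barrier less the 3-pyridyl member's, the gap is +3.2 kcal/mol in the gas phase and +3.6 kcal/mol in the conductor-like model of acetonitrile, a move of 0.4 kcal/mol.

With 350 pairs of 307 reactions of this class counted, the median size of a barrier's move is 1.4 kcal/mol, that of a gap's move 0.4 kcal/mol; 0.7 kcal/mol or less is the move of eight gaps in ten; the order that is called in the gas phase, in 237 pairs, stands in the conductor-like model of acetonitrile in 213, is turned round in none and is too close to call in 24; this pair is one of those counted.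

When a further pair of the class is taken up, carry the gap over from the gas phase to the conductor-like model of acetonitrile unchanged and allow 0.7 kcal/mol, which covers eight cases of ten; the barriers themselves move at least twice as far: 1.4 kcal/mol in the median against 0.4 kcal/mol; the 0.7 kcal/mol comes from the spread of the gaps' moves and says nothing of the error of the continuum model.

Here the gap moves by 0.4 kcal/mol, which is within the allowance of 0.7 kcal/mol; the order of the two holds, with the 3-pyridyl member the lower in the gas phase as in the conductor-like model of acetonitrile.

How often such an estimate holds was counted on some computed cases of the class; for further cases it may hold less often.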